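Let us begin with what hangs on the chain in `CO[C:1](/[CH:3]=[CH:11]\[CH:5]=[CH:10]/[CH3:9])=[CH:7]\Cl`. At one end stands C9, a methyl carbon, and H9 is one of its hydrogens. From C9 we walk along the chain through C10, C5, C11 and C3, with double bonds at C10-C5 and C11-C3. C3 is bonded to C1, and C1 carries the methoxy group. C1 is doubly bonded to C7, and C7 carries the chlorine. So C3 has the methoxy-bearing carbon as its neighbour, and C7 bears the chlorine itself.

The two paths on our board send H9 to two different carbons. The one-five hydrogen shift to ZZ-triene is drawn as `COC(=C\Cl)/[CH:3]=[CH:11]\[CH:5]=[CH:10]/[CH3:9]>>CO/C(=C\Cl)[CH2:3]/[CH:11]=[CH:5]\[CH:10]=[CH2:9]`. H9-C9 breaks and H9-C3 forms. C9-C10 and C5-C11 rise to double bonds, while C10-C5 and C11-C3 drop to single bonds. The one-seven hydrogen shift to EZ-triene is drawn as `CO[C:1](/[CH:3]=[CH:11]\[CH:5]=[CH:10]/[CH3:9])=[CH:7]\Cl>>CO/[C:1](=[CH:3]/[CH:11]=[CH:5]\[CH:10]=[CH2:9])[CH2:7]Cl`. H9-C9 breaks here as well, and H9-C7 forms. C9-C10 and C5-C11 rise to double bonds, and C10-C5 and C11-C3 drop to single bonds. C3-C1 also rises to a double bond, and C1-C7 drops to a single bond.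

What would one expect from these structures alone? The forecaster reasoned that the one-five shift would pass through a tight ring. It expected that the newly saturated C3 would cut the conjugation of the reactant. The forecaster argued that the transition state would inherit this lack of stabilization. The forecaster pictured C9 curling over to C7 with ease along the longer chain of the one-seven shift. It thought that the methoxy group on C1 would make C7 electron-rich and a willing acceptor of the hydrogen. It expected a conjugated triene as product, and it reasoned that the transition state would be well delocalized. The forecaster expected that the one-seven path would have the clearly lower barrier, and it guessed a figure for the gap.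

The level is ωB97M-V/def2-TZVP//B3LYP-D3(BJ)/def2-SVP in the gas phase and the energies are given in electronic energy, unless something else is named; a barrier is counted from the reactant at its lowest located minimum. For the order of the two paths, the blind forecast that the one-seven hydrogen shift to EZ-triene path would have the lower barrier holds: the barrier in electronic energy above the reactant at its lowest located minimum at ωB97M-V/def2-TZVP//B3LYP-D3(BJ)/def2-SVP in the gas phase on the one-five hydrogen shift to ZZ-triene path, 40.8 kcal/mol, is higher than that on the one-seven hydrogen shift to EZ-triene path, 27.5 kcal/mol. The blind forecast of 8.0 kcal/mol for the gap by which the one-seven hydrogen shift to EZ-triene path would lie below the other, both barriers taken in electronic energy above the reactant at its lowest located minimum at ωB97M-V/def2-TZVP//B3LYP-D3(BJ)/def2-SVP in the gas phase, came out 5.3 kcal/mol too small.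

With both heights on the board, we go to the saddle points and ask how H9 stands between its two carbons. The bond orders are of Wiberg's kind, in the IAO basis, at B3LYP-D3(BJ)/def2-SVP. On the way to C3 the saddle point has H9-C3 at 1.45 Å and H9-C9 at 1.43 Å at the transition state of the one-five hydrogen shift to ZZ-triene path. In bond order, H9-C3 stands at 47% of its change in bond order, and H9-C9 stands at 52% of its change in bond order. H9-C9 and H9-C3 are about equally far along at the transition state of the one-five hydrogen shift to ZZ-triene path. On the way to C7 the saddle point has H9-C7 at 1.38 Å and H9-C9 at 1.36 Å at the transition state of the one-seven hydrogen shift to EZ-triene path. Here H9-C7 stands at 47% of its change in bond order, and H9-C9 stands at 50% of its change in bond order. H9-C9 and H9-C7 are about equally far along at the transition state of the one-seven hydrogen shift to EZ-triene path. As for where each saddle point sits on its path, the transition state is central in both paths.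

Now we weigh the pair against each other. The one-seven hydrogen shift to EZ-triene path is favoured over the one-five hydrogen shift to ZZ-triene path, of the paths computed. The barrier in electronic energy above the reactant at its lowest located minimum at ωB97M-V/def2-TZVP//B3LYP-D3(BJ)/def2-SVP in the gas phase of the one-seven hydrogen shift to EZ-triene path lies 13.3 kcal/mol below that of the one-five hydrogen shift to ZZ-triene path. A second pair of barriers belongs on the board beside the first. The barrier in electronic energy above the reactant at its lowest located minimum at B3LYP-D3(BJ)/def2-SVP in the gas phase on the one-seven hydrogen shift to EZ-triene path, 21.9 kcal/mol, is lower than that on the one-five hydrogen shift to ZZ-triene path, 39.4 kcal/mol.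

Next we draw the two products side by side, one with the former H9 on C3 and one with the former H9 on C7. The reaction energy in electronic energy between the separate, relaxed molecules of the two sides at ωB97M-V/def2-TZVP//B3LYP-D3(BJ)/def2-SVP in the gas phase on the one-five hydrogen shift to ZZ-triene path, 3.4 kcal/mol, is higher than that on the one-seven hydrogen shift to EZ-triene path, -4.2 kcal/mol.

Back to the bond that both paths break, H9-C9. The share of its change in bond order that H9-C9 has made at the transition state of the one-five hydrogen shift to ZZ-triene path, 52%, and that at the transition state of the one-seven hydrogen shift to EZ-triene path, 50%, are about the same. H9-C9 at the transition state of the one-seven hydrogen shift to EZ-triene path, 1.36 Å, is shorter than that bond at the transition state of the one-five hydrogen shift to ZZ-triene path, 1.43 Å. And the H9-C9 distance at the transition state, how does it go with the barrier? In this pair the lower barrier in electronic energy above the reactant at its lowest located minimum at ωB97M-V/def2-TZVP//B3LYP-D3(BJ)/def2-SVP in the gas phase goes with the shorter H9-C9 distance at the transition state.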